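`C/[N+:7]([CH2-:4])=[CH:9]/C#N.COC[CH:2]=[CH2:3]`

The cyano group sits on C9, the methyl group on N7 beside it, and the methoxymethyl group on C2, in the reaction as drawn: `C/[N+:7]([CH2-:4])=[CH:9]/C#N.COC[CH:2]=[CH2:3]>>COC[C@@H:2]1[C@H:9](C#N)[N:7](C)[CH2:4][CH2:3]1`. As drawn, from left to right, this step is a 1,3-dipolar cycloaddition of an azomethine ylide to an alkene.

The ylide `C/[N+:7]([CH2-:4])=[CH:9]/C#N` is a chain of three atoms: C4, N7 and C9. C4 is a methylene end with two hydrogens and a formal negative charge. N7 carries the formal positive charge and the methyl group, and it is doubly bonded to C9. C9 holds one hydrogen and the cyano group. The alkene `COC[CH:2]=[CH2:3]` has a terminal double bond: C3 is a methylene end with two hydrogens, while C2 holds one hydrogen and the methoxymethyl group, whose ether oxygen is one carbon removed from C2.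

Two bonds form in this step, C9-C2 and C4-C3, so each end of the ylide chain joins one alkene carbon. C2-C3 and N7-C9 each drop to a single bond. C4-N7 is drawn as a single bond on both sides of the arrow. The transition state of this step has the exo shape.

The product `COC[C@H:2]1[CH2:3][CH2:4][N:7](C)[C@H:9]1C#N` is a pyrrolidine, a saturated five-membered ring with one nitrogen. In it, C2 bears the methoxymethyl group and C9 the cyano group, each as a stereocentre of defined configuration. N7 is a neutral amine nitrogen that keeps its methyl group, and C3 and C4 are ring methylene groups.

Geometries from B3LYP-D3(BJ)/def2-SVP; on them electronic energies in the gas phase, barriers from the complex of the two partners. The two molecules first bind to a complex that lies 6.8 kcal/mol below them at M06-2X/def2-TZVP; from the separated molecules the saddle point stands at 0.1 kcal/mol: the barriers here count from the complex, where the climb starts. From M06-2X/def2-TZVP to ωB97M-V/def2-TZVP this step's barrier goes from 6.9 kcal/mol to 6.7 kcal/mol: by -0.2 kcal/mol. That move has a median of -0.3 kcal/mol in its class (308 steps computed alike) and runs from -0.6 kcal/mol to +0.2 kcal/mol in eight of ten: this step lies inside that span. A small median move, -0.3 kcal/mol: what counts on a next step of this class computed alike is the allowance, 0.5 kcal/mol around the barrier at M06-2X/def2-TZVP with the median added: it held in eight of ten or more of these steps. This step's own sum, 6.6 kcal/mol, misses its barrier at ωB97M-V/def2-TZVP by 0.1 kcal/mol: within the allowance; taken as it is, the barrier at M06-2X/def2-TZVP misses that at ωB97M-V/def2-TZVP by 0.2 kcal/mol; this step is one of the 308 steps counted.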